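`O=[C:6]=[CH:3]c1cccs1.C(c1cccs1)=[C:5]=[O:8]`

On the board we need two new bonds, C3-C5 and C6-O8, in this reaction: `O=[C:6]=[CH:3]c1cccs1.C(c1cccs1)=[C:5]=[O:8]>>O=[C:6]1[C@H:3](c2cccs2)/[C:5](=C\c2cccs2)[O:8]1`. Alongside them, C3-C6 drops to a single bond and C5-O8 drops to a single bond. Both partners are the same molecule, so we label them by their roles. In the left one, C3 carries a thiophene ring and a hydrogen and is double-bonded to C6, which has its own oxygen. In the right one, C5 is double-bonded to O8 and also to the carbon that carries the second thiophene ring. The ring of the product has four atoms: C6, C3, C5 and O8 in turn. C6 stays a carbonyl carbon, and C5 keeps its double bond to the carbon with the thiophene ring outside the new ring.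

The step drawn here, read from left to right, is a [2+2] cycloaddition of two ketenes to a 4-alkylidene beta-lactone (the diketene type).

How high is the barrier to this step, and how far does that number differ from one level to the next? What reaction energy goes with each level? We optimise the saddle point and the minima on both sides at B3LYP-D3(BJ)/def2-SVP, and every other level is a single point on those structures.

What follows is electronic energy at B3LYP-D3(BJ)/def2-SVP in the gas phase wherever nothing else is named, with each barrier counted from the separated molecules. For the optimised saddle point, the calculation finds a 16.1 kcal/mol barrier in electronic energy above the separated molecules at B3LYP-D3(BJ)/def2-SVP in the gas phase.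

Now the other levels, one name after another, each of them a single point on those same geometries. The first entry on the board is a 27.9 kcal/mol barrier in electronic energy above the separated molecules at B3LYP/def2-SVP//B3LYP-D3(BJ)/def2-SVP in the gas phase. Next we write down a 16.9 kcal/mol barrier in electronic energy above the separated molecules at M06-2X/6-31G(d)//B3LYP-D3(BJ)/def2-SVP in the gas phase. Then we change the basis set. That entry is a 20.1 kcal/mol barrier in electronic energy above the separated molecules at M06-2X/def2-TZVP//B3LYP-D3(BJ)/def2-SVP in the gas phase. Two names remain. The first of them brings a 17.6 kcal/mol barrier in electronic energy above the separated molecules at ωB97M-V/def2-TZVP//B3LYP-D3(BJ)/def2-SVP in the gas phase. The last entry is a 17.8 kcal/mol barrier in electronic energy above the separated molecules at ωB97X-D/6-311+G(d,p)//B3LYP-D3(BJ)/def2-SVP in the gas phase.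

Now the reaction energies, in the same order. We begin with a reaction energy of -31.4 kcal/mol in electronic energy between the separate, relaxed molecules of the two sides at B3LYP-D3(BJ)/def2-SVP in the gas phase. Next on the list stands a reaction energy of -23.3 kcal/mol in electronic energy between the separate, relaxed molecules of the two sides at B3LYP/def2-SVP//B3LYP-D3(BJ)/def2-SVP in the gas phase. The list goes on with a reaction energy of -35.4 kcal/mol in electronic energy between the separate, relaxed molecules of the two sides at M06-2X/6-31G(d)//B3LYP-D3(BJ)/def2-SVP in the gas phase. Then comes a reaction energy of -28.9 kcal/mol in electronic energy between the separate, relaxed molecules of the two sides at M06-2X/def2-TZVP//B3LYP-D3(BJ)/def2-SVP in the gas phase. After that we write a reaction energy of -31.4 kcal/mol in electronic energy between the separate, relaxed molecules of the two sides at ωB97M-V/def2-TZVP//B3LYP-D3(BJ)/def2-SVP in the gas phase. We close this list with a reaction energy of -30.1 kcal/mol in electronic energy between the separate, relaxed molecules of the two sides at ωB97X-D/6-311+G(d,p)//B3LYP-D3(BJ)/def2-SVP in the gas phase.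

Last, we set each barrier beside the one from the level of the optimisation, line by line. On the top line, going from B3LYP-D3(BJ)/def2-SVP to B3LYP/def2-SVP//B3LYP-D3(BJ)/def2-SVP, in electronic energy in the gas phase, raises the barrier, counted from the separated molecules, by 11.9 kcal/mol. One line down, going from B3LYP-D3(BJ)/def2-SVP to M06-2X/6-31G(d)//B3LYP-D3(BJ)/def2-SVP, in electronic energy in the gas phase, moves the barrier, counted from the separated molecules, by 0.8 kcal/mol, which counts as about the same. On the third line, going from B3LYP-D3(BJ)/def2-SVP to M06-2X/def2-TZVP//B3LYP-D3(BJ)/def2-SVP, in electronic energy in the gas phase, raises the barrier, counted from the separated molecules, by 4.0 kcal/mol. On the fourth, going from B3LYP-D3(BJ)/def2-SVP to ωB97M-V/def2-TZVP//B3LYP-D3(BJ)/def2-SVP, in electronic energy in the gas phase, raises the barrier, counted from the separated molecules, by 1.6 kcal/mol. And at the bottom of the board, going from B3LYP-D3(BJ)/def2-SVP to ωB97X-D/6-311+G(d,p)//B3LYP-D3(BJ)/def2-SVP, in electronic energy in the gas phase, raises the barrier, counted from the separated molecules, by 1.7 kcal/mol.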